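The bonds to be made and broken, named by their atom labels, are read from the reaction as drawn: `C[c:9]1[n:5][n:2][n:3](-c2ccc(-c3cccnc3)cc2)[n:8]1>>C[C:9]#[N+:8][N-:3]c1ccc(-c2cccnc2)cc1.[N:5]#[N:2]`. The step drawn here, read from left to right, is a loss of dinitrogen from a 2-substituted tetrazole to a nitrile imine. C9-N5 and N3-N2 are the two bonds that break, and the product side holds no bond between atoms that are unbonded on the reactant side. The reactant, `C[c:9]1[n:5][n:2][n:3](-c2ccc(-c3cccnc3)cc2)[n:8]1`, is a single molecule built on a five-membered ring of four nitrogen atoms and one carbon atom, running C9, N5, N2, N3, N8 and closing back on C9. C9 carries a methyl group. N3 carries a benzene ring, and at the para position of that benzene ring stands a pyridine ring, attached through a carbon meta to the pyridine nitrogen. The product side holds two molecules, and each contains a fragment of the ring: two ring atoms in one, three in the other. The first is dinitrogen, `[N:5]#[N:2]`, made of N5 and N2; N2-N5, a ring bond on the reactant side, is drawn as a triple bond here. The second is the open-chain nitrile imine `C[C:9]#[N+:8][N-:3]c1ccc(-c2cccnc2)cc1`, in which C9-N8 is drawn as a triple bond. Its formal charges are positive on N8 and negative on N3, with the molecule neutral overall, whereas the reactant is drawn with no formal charges. The class is one in which one molecule becomes two; both reaction energies are differences between the separate, relaxed molecules of the two sides, product side less reactant side; a single level serves throughout, B3LYP-D3(BJ)/def2-SVP in the gas phase, for geometries and harmonic frequencies too; free energies are for ideal gases at 298.15 K, each species at 1 atm. This step's reaction energy: 21.1 kcal/mol in electronic energy, 5.3 kcal/mol in free energy; the correction is -15.8 kcal/mol. One molecule ends as two, so vibration has turned into free motion: the entropy term alone comes to -12.6 kcal/mol; zero-point energy and thermal enthalpy make up the other -3.2 kcal/mol of the correction. Whatever the class, over 8,144 computed steps in which one molecule becomes two, the largest with 24 non-hydrogen atoms, the corrections have their median at -15.1 kcal/mol; -17.1 kcal/mol to -13.3 kcal/mol holds four in five; where no class is known, take 15.1 kcal/mol off the electronic reaction energy and keep a margin of 2.0 kcal/mol. That margin comes from the steps counted, most of which lose a small molecule, and does not hold for every class: many steps that split a molecule take off about 18 kcal/mol. -16.5 kcal/mol is the median correction of 274 counted steps of this one class; four in five of them lie from -17.2 kcal/mol to -15.7 kcal/mol; the step told here stands inside that range. On a further step of the class the estimate of the reaction energy in free energy is its electronic reaction energy less 16.5 kcal/mol, give or take 0.8 kcal/mol, as far as that range reaches from the median; neither margin says how accurate a reaction energy is at this level: each measures the spread of the correction. For this step the coarser estimate is 6.0 kcal/mol, the computed value 5.3 kcal/mol: 0.7 kcal/mol away, inside the coarser rule's margin of 2.0 kcal/mol. The class's rule yields 21.1 kcal/mol less 16.5 kcal/mol, that is 4.6 kcal/mol, and leaves 0.7 kcal/mol to the computed 5.3 kcal/mol: inside the class's margin of 0.8 kcal/mol; of the two rules neither lands nearer.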